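In `CC(C)(C)[C+]([CH:8]=[CH2:4])[C:5](C)=[CH2:6]>>CC(C)(C)C1=[C:5](C)[CH2:6][CH2:4][CH+:8]1` the bonds to look at are C4-C6, C4-C8 and C5-C6. As drawn, from left to right, this step is a 4 pi electrocyclic ring closure of a pentadienyl cation.

C4-C6 is the one bond to be made, and it joins the two methylene ends of the reactant. C4-C8 drops to a single bond, and C5-C6 drops to a single bond. No bond breaks outright in this step: the changes at C4-C8 and C5-C6 are changes of order.

The reactant is an open-chain cation. Its formal positive charge stands on a central carbon that has no label and carries three groups: a tert-butyl group, a vinyl group made up of C8 and C4, and an isopropenyl group in which C5 bears a methyl group and a double bond to C6. The charged carbon stands between C8 and C5, so the chain C4, C8, central carbon, C5, C6 runs over five carbons, and its two ends are the atoms that bond. C4 and C6 each carry two hydrogens and no other group. C8 carries one hydrogen. The methyl group on C5 is the one carbon substituent on the four labelled atoms. The tert-butyl group stands on the central carbon, one atom away from C8 and one atom away from C5.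

The product holds a new five-membered carbon ring, with C4 and C6 now methylene groups bonded to each other, a new double bond from C5 to the carbon bearing the tert-butyl group, and the formal positive charge on C8.

The geometries come from B3LYP-D3(BJ)/def2-SVP; the barriers, electronic energies in the gas phase, count from the reactant at its lowest located minimum. This step's barrier reads 4.0 kcal/mol at M06-2X/def2-TZVP and 3.2 kcal/mol at ωB97M-V/def2-TZVP, a move by -0.8 kcal/mol. Eight of ten of the 188 steps of its class computed alike show a move between -1.7 kcal/mol and -0.8 kcal/mol, with a median of -1.2 kcal/mol: this step lies at the upper edge of that span. In eight of ten or more of these steps the class's median, added to the barrier at M06-2X/def2-TZVP, gave the barrier at ωB97M-V/def2-TZVP to within 0.5 kcal/mol: on a next step of the class computed alike allow for that much. This step's own sum, 2.8 kcal/mol, misses its barrier at ωB97M-V/def2-TZVP by 0.4 kcal/mol: within the allowance; without the median added the miss is 0.8 kcal/mol; this step is one of the 188 steps counted.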